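`CC(C)C/[CH:6]=[CH:5]/[CH2:2][SiH:3](C)C>>CC(C)C[C@H:6]([CH:5]=[CH2:2])[SiH:3](C)C`

`C[SiH:3](C)[CH2:2]/[CH:5]=[CH:6]/c1cccc(F)c1>>C[SiH:3](C)[C@H:6](c1cccc(F)c1)[CH:5]=[CH2:2]`

As drawn, from left to right, either reaction is a 1,3-silyl shift of an allylsilane.

Both the isobutyl member and the 3-fluorophenyl member keep one core from start to finish: a dimethylsilyl group, with Si3 carrying two methyl groups and one hydrogen, and a three-carbon chain running C2, C5, C6. In each starting material, Si3 is bonded to the methylene carbon C2, and C2 is joined by a single bond to C5, which is double-bonded to C6. In both reactions, the Si3-C6 bond forms and the Si3-C2 bond breaks. C2-C5 rises to a double bond, and C5-C6 drops to a single bond. The one group that is changed sits on C6, an atom that gains a bond to silicon. In the isobutyl member, C6 carries an isobutyl group, attached through its methylene carbon. In the 3-fluorophenyl member, C6 carries a phenyl ring directly, and the fluorine stands at the meta position of that ring, further off from the reacting atoms. Each product ends in a terminal alkene made up of C5 and C2, and the neighbouring C6 holds Si3, one hydrogen and the varied group.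

Gaps of 1.0 kcal/mol or less are left uncalled; the energies in both media rest on the geometries optimised in the gas phase; a barrier means, for both members, the height above the reactant at its lowest located minimum; the barriers are told in electronic energy, all of them at B3LYP-D3(BJ)/def2-SVP.

In the gas phase one finds a barrier of 51.3 kcal/mol for the isobutyl member and of 47.9 kcal/mol for the 3-fluorophenyl member: the two lie 3.4 kcal/mol apart, and the 3-fluorophenyl member has the lower barrier.

The isobutyl member comes to a barrier of 50.7 kcal/mol in a conductor-like polarizable continuum model of acetonitrile, the 3-fluorophenyl member to one of 46.4 kcal/mol: the 3-fluorophenyl member has the lower one, by 4.3 kcal/mol.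

With the change of medium the isobutyl member's barrier moves by -0.6 kcal/mol and the 3-fluorophenyl member's by -1.5 kcal/mol: the gap (the 3-fluorophenyl member's barrier less the isobutyl member's) goes from -3.4 kcal/mol to -4.3 kcal/mol and so moves by 0.9 kcal/mol.

For the 245 pairs counted in this class, which 186 reactions make up, a gap moves by 0.3 kcal/mol in the median where a barrier moves by 1.1 kcal/mol (sizes alone), and by 0.9 kcal/mol or less in eight pairs of ten; counted over the 158 pairs whose gap is called in the gas phase: the same order in the conductor-like model of acetonitrile in 152, the other order in none, too close to call in 6; the count holds this pair too.

If a further pair of this class is in question, what the gap is in the gas phase serves as the estimate in the conductor-like model of acetonitrile, and 0.9 kcal/mol is what eight of ten keep within; a single barrier is another matter: its median move, 1.1 kcal/mol, is at least twice the gap's, 0.3 kcal/mol; what is counted is how the change of medium carries through a pair, not the error of the continuum model.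

This pair's own move of the gap, 0.9 kcal/mol, lies within the 0.9 kcal/mol of eight in ten; the 3-fluorophenyl member has the lower barrier in the gas phase and in the conductor-like model of acetonitrile alike: the order holds.

How often such an estimate holds was counted on some computed cases of the class; for further cases it may hold less often.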